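On first sight of the structures the forecaster thought of two hydrogens that would each have somewhere to go. The step as drawn is `C1CC1[NH2+:6][BH3-:9].C[C:5](CC(F)(F)F)=[O:8]>>C1CC1[NH:6][BH2:9].C[C@H:5](CC(F)(F)F)[OH:8]`. The step drawn here, read from left to right, is a transfer of two hydrogens from an amine borane to a carbonyl group. Partner A is `[BH3-:9][NH2+:6]C1CC1`, which bears B9, N6, H6 and H9, and partner B is `C[C:5](=[O:8])CC(F)(F)F`, which bears C5 and O8. In partner A, H9 is bonded to B9 and H6 to N6, and B9 and N6 are bonded to each other; N6 also carries the cyclopropyl ring. In partner B, C5 is double-bonded to O8 and carries a methyl group and a methylene group bearing the trifluoromethyl group. The drawing has H6-N6 and B9-H9 break, and H6-O8 and H9-C5 form. Each of the two moving hydrogens has one atom to leave and one to reach: H6 leaves N6 for O8, and H9 leaves B9 for C5.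

The forecaster pictured a concerted passage of the hydrogen on B9 to C5 and of the hydrogen on N6 to O8. It reasoned that the hydride would be the harder and more advanced part of the event. It expected the proton to complete its move only once the hydride had largely moved. The forecaster expected a strong stretch of B9-H9 with the hydride on its way to C5. The forecaster expected H6-N6 to be only slightly lengthened since the proton would move late. The forecaster argued that the trifluoromethyl group would make C5 more electrophilic. It reasoned that the same inductive pull would lower the barrier of the step. The forecaster judged the transition state to be central, since the hydride would be roughly halfway across and the proton would have barely started.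

Turning to the calculation, the saddle point has a single imaginary frequency of 732i cm-1. Along the path the bonds change in one stage. The imaginary mode divides its motion among the bonds named above. Of the stretching of the four forming and breaking bonds in the imaginary mode, H9-C5 makes up 39%, and of the stretching of the four forming and breaking bonds in the imaginary mode, H6-O8 makes up 28%. Of the stretching of the four forming and breaking bonds in the imaginary mode, H6-N6 makes up 17%, and of the stretching of the four forming and breaking bonds in the imaginary mode, B9-H9 makes up 16%.

The optimised structure takes the nitrogen side from H6-N6 at 1.03 Å at the reactant end of the path to H6-N6 at 1.15 Å at the transition state. The forecast of 1.10 Å for H6-N6 was 0.05 Å too short, which counts as a hit. On the boron side the corresponding pair is B9-H9 at 1.23 Å at the reactant end of the path and B9-H9 at 1.37 Å at the transition state. The forecast of 1.45 Å for B9-H9 was 0.08 Å too long, which counts as a hit. On the oxygen side the path runs from H6-O8 at 1.36 Å to H6-O8 at 0.97 Å at the product end of the path. On the carbon side, H9-C5 at 1.38 Å at the transition state gives way to H9-C5 at 1.11 Å at the product end of the path.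

Lengths aside, the bond orders are of Wiberg's kind, in the IAO basis and the charges are IAO charges, at B3LYP-D3(BJ)/def2-SVP. Around H6 the calculation has a bond order of 0.59 for H6-N6 at the transition state beside a bond order of 0.30 for H6-O8. Around H9 there are a bond order of 0.50 for B9-H9 and a bond order of 0.43 for H9-C5. Among the heavy atoms the saddle point has a bond order of 1.34 for C5-O8 and a bond order of 0.91 for B9-N6. H6-O8 stands at 31% of its change in bond order, and H6-N6 stands at 31% of its change in bond order. B9-H9 stands at 49% of its change in bond order, and H9-C5 stands at 46% of its change in bond order. B9-H9 is further along than H6-N6 at the transition state. The four forming and breaking bonds have made 39% of their change in bond order on average at the transition state. The blind forecast that the transition state would be central does not hold: this is an early transition state.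

The charges on the boron side can be read atom by atom. The calculation sets H9 with a charge of -0.06 e at the reactant end of the path against H9 with a charge of 0.04 e at the transition state. For boron the pair is B9 with a charge of -0.35 e at the reactant end of the path and B9 with a charge of -0.16 e at the transition state.

The separate partners have their own frontier orbitals. Partner A has the HOMO of partner A at -7.3 eV at B3LYP-D3(BJ)/def2-SVP and the LUMO of partner A at 0.6 eV at B3LYP-D3(BJ)/def2-SVP. Partner B has the HOMO of partner B at -7.4 eV at B3LYP-D3(BJ)/def2-SVP and the LUMO of partner B at -1.0 eV at B3LYP-D3(BJ)/def2-SVP. Between the two, the gap from the HOMO of partner B to the LUMO of partner A at B3LYP-D3(BJ)/def2-SVP, 8.0 eV, is larger than the gap from the HOMO of partner A to the LUMO of partner B at B3LYP-D3(BJ)/def2-SVP, 6.3 eV.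

For the energies, here the level is ωB97M-V/def2-TZVP//B3LYP-D3(BJ)/def2-SVP in the gas phase, energies are told in electronic energy and a barrier is measured from the complex of the two partners, save where something else is named. Over the whole step there is a reaction energy of -13.6 kcal/mol between the minima at the two ends of the path, in electronic energy at ωB97M-V/def2-TZVP//B3LYP-D3(BJ)/def2-SVP in the gas phase. Reshaping the partners has its price, and the electronic distortion energy of partner B at B3LYP-D3(BJ)/def2-SVP in the gas phase, 17.5 kcal/mol, is smaller than that of partner A, 21.3 kcal/mol. The saddle point also carries an electronic interaction energy of -40.4 kcal/mol between the two distorted partners at the transition state at B3LYP-D3(BJ)/def2-SVP in the gas phase. As to the height of the saddle point, with the saddle point and the minima on both sides kept as optimised at B3LYP-D3(BJ)/def2-SVP, the barrier in electronic energy above the complex of the two partners in the gas phase comes to 12.1 kcal/mol at B3LYP-D3(BJ)/def2-SVP, 14.6 kcal/mol at B3LYP-D3(BJ)/6-31G(d), 14.0 kcal/mol at B3LYP-D3(BJ)/def2-TZVP, 10.8 kcal/mol at PBE0-D3(BJ)/def2-TZVP and 16.5 kcal/mol at ωB97M-V/def2-TZVP. The blind forecast of 14.0 kcal/mol for the barrier in electronic energy above the complex of the two partners at ωB97M-V/def2-TZVP//B3LYP-D3(BJ)/def2-SVP in the gas phase was 2.5 kcal/mol too low.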